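Bonds to make and break: in `COc1cccc(/[N:9]=[CH:1]/[O:2][c:4]2ccccc2)c1>>COc1cccc([N:9]([CH:1]=[O:2])[c:4]2ccccc2)c1`, C4-N9 forms and C4-O2 breaks, and the phenyl ring that holds C4 moves from O2 across to N9. Read the starting molecule from its middle carbon outward. C1 is a small hub: it carries one hydrogen, a double bond to N9 and a single bond to O2. O2 is bonded to C1 on one side and to the aryl carbon C4 on the other. C4 belongs to a plain phenyl ring, and the two ring carbons next to it each carry hydrogen. N9 holds the second aromatic ring, a benzene ring with a methoxy group placed meta to the nitrogen. That methoxy group is the one substituent on either ring. C4 and N9 are linked through O2 and C1, so the ring moves between two atoms of one molecule. In the product, N9 is an amide nitrogen that bears two aryl rings and C1. O2-C1 rises to a double bond and C1-N9 drops to a single bond. C1 is now a formyl carbon, with O2 as its carbonyl oxygen.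

Of this reaction's class 36 reactions are computed by us and summarised on a card (the numbers of one class's reactions, counted together); each is, as drawn, a Chapman rearrangement; these reactions all start from an aryl or pyridin-2-yl N-methylimidate, a phenyl acetimidate with an aryl or furyl group on nitrogen, or phenyl N-(3-methoxyphenyl)formimidate, with a second aromatic ring on the imidoyl carbon, on the ring that shifts or on nitrogen. Energies are electronic energies at ωB97M-V/def2-TZVP//B3LYP-D3(BJ)/def2-SVP in the gas phase; a barrier counts from the minimum at the reactant end of the path. Half of the card's barriers lie under 41.0 kcal/mol, half over it; the middle eight tenths reach from 39.4 kcal/mol to 44.5 kcal/mol. The card checks itself: one member is left out and estimated by the median of the rest, and so each in turn; the mean miss is 1.8 kcal/mol, and 53% of the members are met within two kcal/mol. For this reaction the estimate, the median of the other members, is 40.8 kcal/mol. Computed for this reaction itself, the barrier is 45.1 kcal/mol. Among the card's barriers this one lies over the upper end of the span that holds eight of ten. Estimate and calculation lie 4.3 kcal/mol apart, the estimate too low; on the mean the card errs by 1.8 kcal/mol, so this miss is the larger. At the saddle point, eight of ten of the card's reactions show C4-N9 at 1.81 Å to 1.89 Å; estimate 1.83 Å, calculation 1.90 Å; eight of ten of the card's reactions show C4-O2 at 1.69 Å to 1.79 Å; estimate 1.70 Å, calculation 1.78 Å.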